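In the reaction as drawn, `O=S(=O)(c1ccccc1)[CH:2]=[N+:8]=[N-:4].CO[C:9]#[CH:6]>>CO[C:9]1=[CH:6][N:4]=[N:8][C@H:2]1S(=O)(=O)c1ccccc1`, a phenylsulfonyl group stands on C2, the carbon end of the diazo unit, and a methoxy group stands on C9, one end of the carbon-carbon triple bond. The step drawn here, read from left to right, is a 1,3-dipolar cycloaddition of a diazo compound to an alkyne. In the diazo compound, three atoms form a chain: C2, N8 and N4. C2 carries one hydrogen and the sulfur atom of the sulfonyl group, and that sulfur carries two oxygen atoms and the phenyl ring. As drawn, N8 holds a formal positive charge and N4 a formal negative charge, with a double bond on each side of N8. In the alkyne, C9 and C6 are joined by the triple bond; C9 carries the oxygen of the methoxy group, and C6 carries one hydrogen. Two bonds form, each joining an end of one molecule to an end of the other: C2-C9 links the carbon bearing the sulfonyl group to the carbon bearing the methoxy group, and N4-C6 links the terminal nitrogen to the carbon bearing hydrogen. C2-N8 drops to a single bond. C9-C6 passes from a triple bond to a double bond as drawn. At the saddle point the reacting atoms C2, N8, N4, C6 and C9 form a ring of five atoms. The product holds a new five-membered ring with no formal charges on it. C2 is now a stereocentre and bears its hydrogen, the sulfonyl group, N8 and C9, while C9 keeps the methoxy group and C6 its hydrogen. Both barriers are electronic energies in the gas phase, counted from the separated molecules, on geometries from B3LYP-D3(BJ)/def2-SVP. The barrier of this step: 18.6 kcal/mol at M06-2X/def2-TZVP; 16.4 kcal/mol at ωB97M-V/def2-TZVP; the move, -2.2 kcal/mol. In its class, 226 steps computed alike, the same change comes to -1.9 kcal/mol in the median and to between -2.4 kcal/mol and -1.4 kcal/mol in eight of ten: this step lies inside that span. In eight of ten or more of these steps the class's median, added to the barrier at M06-2X/def2-TZVP, gave the barrier at ωB97M-V/def2-TZVP to within 0.5 kcal/mol: on a next step of the class computed alike allow for that much. This step's own sum, 16.7 kcal/mol, misses its barrier at ωB97M-V/def2-TZVP by 0.3 kcal/mol: within the allowance.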